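`N#C/[CH:2]=[CH:3]/[CH2:4][B:9](Cl)Cl`

A: In the reactant C2 carries the cyano group and C4 carries the dichloroboryl group. C3 stands between them, and C2 and C3 are joined by the double bond. The step as drawn: `N#C/[CH:2]=[CH:3]/[CH2:4][B:9](Cl)Cl>>N#C[C@H:2]([CH:3]=[CH2:4])[B:9](Cl)Cl`

B: Which bonds change?

A: B9-C2 forms and B9-C4 breaks. C3-C2 drops to a single bond and C4-C3 rises to a double bond. As drawn, from left to right, this step is a 1,3-borotropic shift of an allylboron compound.

B: What would one expect from the structures alone?

A: The forecaster pictured boron reaching both C2 and C4 through its empty p orbital. It reasoned that charge would have no place to rest, so it expected no intermediate and a single stage. The forecaster argued that the two bonds to boron would be coupled and would change together.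

B: And what should the cyano group do?

A: The forecaster reasoned that the cyano group would lose its conjugation with the double bond. It expected an uphill step on that account, and it expected the transition state to be late.

B: What should decide the height of the barrier?

A: The forecaster thought the chlorine lone pairs would feed the boron p orbital and weaken the bridging. It argued that bonding to C2 would cost extra because the cyano group would make that carbon poor in electrons. The forecaster judged that these penalties and the uphill balance would push the barrier up.

B: Then follow the path. On what footing?

A: Barriers are counted from the minimum at the reactant end of the path; unless something else is named they are given in electronic energy, in the gas phase, at B3LYP-D3(BJ)/def2-SVP. The bond orders are of Wiberg's kind, in the IAO basis.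

B: Where does the transition state lie?

A: The transition state comes at 59% of the stretch of the path in which the bonds change. The atoms to watch are B9, C2 and C4: at 59% of the stretch of the path in which the bonds change the electronic energy at B3LYP-D3(BJ)/def2-SVP in the gas phase is 29.0 kcal/mol above the minimum at the reactant end of the path, with B9-C2 at 1.83 Å (bond order 0.55), B9-C4 at 1.84 Å (0.55).

B: Where does that place it by bond order?

A: The blind forecast that the transition state would be late does not hold: the two forming and breaking bonds have made 53% of their change in bond order at the transition state, on average: by that measure (under 40% early, over 60% late) it is central; where it lies on the way, in per cent of the stretch, is another measure.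

B: How high is the saddle?

A: In the calculation the climb comes to a 26.1 kcal/mol barrier in electronic energy above the minimum at the reactant end of the path at ωB97M-V/def2-TZVP//B3LYP-D3(BJ)/def2-SVP in the gas phase. The path's own figure is a 29.0 kcal/mol barrier in electronic energy above the minimum at the reactant end of the path at B3LYP-D3(BJ)/def2-SVP in the gas phase. The blind forecast of 22.0 kcal/mol for the barrier in electronic energy above the minimum at the reactant end of the path at B3LYP-D3(BJ)/def2-SVP in the gas phase was 7.0 kcal/mol too low.

B: How do B9-C2 and B9-C4 run along the stretch?

A: B9-C2 reaches half of its change at 53% of the stretch of the path in which the bonds change; B9-C4 reaches half of its change at 61% of that stretch.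

B: And their sequence?

A: The blind forecast that the two bonds would change together along the path has the numbers leaning against it: they put B9-C2 ahead of B9-C4, though not by enough on every measure for a firm call.

B: The course of the bonds overall?

A: The forecast that the path would run in one stage holds: along the path the bonds change in one stage.

B: Further along, what do B9-C2 and B9-C4 show?

A: At 98% of the stretch of the path in which the bonds change the electronic energy at B3LYP-D3(BJ)/def2-SVP in the gas phase is 14.9 kcal/mol above the minimum at the reactant end of the path, with B9-C2 at 1.59 Å (bond order 0.88), B9-C4 at 2.56 Å (0.11). The point at 98% of that stretch is not the path's end: its energy stands 8.7 kcal/mol above the minimum at the product end of the path. The calculation gives a reaction energy in electronic energy between the minima at the two ends of the path at B3LYP-D3(BJ)/def2-SVP in the gas phase that comes to 6.2 kcal/mol.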